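Look at the two molecules as drawn, and start with what sits on the atoms that react. Here is the step: `C[C:4]([CH:1]=[CH2:8])=[CH2:3].N#C[C:9]#[CH:6]>>C[C:4]1=[CH:1][CH2:8][C:9](C#N)=[CH:6][CH2:3]1`. On the left you have a chain of four carbons, C3, C4, C1 and C8. A methyl group sits on C4, an inner carbon of that chain, and its two ends, C3 and C8, are methylene ends. On the right, C9 carries the cyano group, and C6 carries a hydrogen.

What has to happen? Two bonds form: C8-C9 forms and C3-C6 forms. In the drawing, C1-C4 rises to a double bond, while C8-C1 drops to a single bond and C4-C3 drops to a single bond. C9-C6 stands as a double bond in the product. As drawn, from left to right, this step is a Diels-Alder reaction with an alkyne as the dienophile.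

The saddle point and the minima on both sides were optimised at B3LYP-D3(BJ)/def2-SVP. At the saddle point the reacting atoms form a ring of six atoms. Every other level here is a single point on those structures.

Two questions are open, then. How high is the barrier, and how far does that number differ from level to level? What does the reaction energy come to at each level? The level is B3LYP-D3(BJ)/def2-SVP in the gas phase, the energies are given in electronic energy and a barrier is counted from the separated molecules, unless something else is named. Start with the level of the structures themselves, where the calculation gives a barrier of 13.3 kcal/mol at B3LYP-D3(BJ)/def2-SVP in the gas phase, in electronic energy, above the separated molecules. And between the two sides? This step comes out with a -69.2 kcal/mol reaction energy at B3LYP-D3(BJ)/def2-SVP in the gas phase, in electronic energy, between the separate, relaxed molecules of the two sides.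

Now for the other two levels, which share a functional and differ in basis set. Take ωB97X-D/6-311+G(d,p) next. On the structures you already have, it yields a barrier of 19.0 kcal/mol at ωB97X-D/6-311+G(d,p)//B3LYP-D3(BJ)/def2-SVP in the gas phase, in electronic energy, above the separated molecules. For the two sides you get a -70.1 kcal/mol reaction energy at ωB97X-D/6-311+G(d,p)//B3LYP-D3(BJ)/def2-SVP in the gas phase, in electronic energy, between the separate, relaxed molecules of the two sides. How far is this barrier from the one you started with? With B3LYP-D3(BJ)/def2-SVP as the reference, ωB97X-D/6-311+G(d,p)//B3LYP-D3(BJ)/def2-SVP gives a barrier, counted from the separated molecules, that is 5.7 kcal/mol higher, in electronic energy in the gas phase.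

That leaves ωB97X-D/def2-TZVP. Here the step has a barrier of 19.8 kcal/mol at ωB97X-D/def2-TZVP//B3LYP-D3(BJ)/def2-SVP in the gas phase, in electronic energy, above the separated molecules. The two sides are separated by a -69.7 kcal/mol reaction energy at ωB97X-D/def2-TZVP//B3LYP-D3(BJ)/def2-SVP in the gas phase, in electronic energy, between the separate, relaxed molecules of the two sides. And the distance from your starting level? With B3LYP-D3(BJ)/def2-SVP as the reference, ωB97X-D/def2-TZVP//B3LYP-D3(BJ)/def2-SVP gives a barrier, counted from the separated molecules, that is 6.5 kcal/mol higher, in electronic energy in the gas phase.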